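`[H]/[N:9]=[C:1]1/CO1.C[O:4][CH2:6][CH3:3]`

Look at the bonds with me. N9-H3 forms and C1-O4 forms, while C3-H3 breaks and C6-O4 breaks. Those are the four events that turn `[H]/[N:9]=[C:1]1/CO1` and `C[O:4][CH2:6][CH3:3]` into `C[O:4][C:1]1([NH2:9])CO1` and `[CH2:3]=[CH2:6]`.

Who holds what at the start? In the imine partner, C1 belongs to a three-membered ring and carries the double bond to N9. In the ether, O4 bears a methyl group on one side and an ethyl group on the other; C6 is the carbon of that ethyl group attached to O4, and C3 is its neighbour, which carries H3. What happens to the rest? C6-C3 rises to a double bond, and that pair of carbons leaves as ethene. C1-N9 drops to a single bond, and the nitrogen ends as an amino group on the ring carbon that now also carries the methoxy group.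

Follow the labels round: N9, H3, C3, C6, O4, C1. At the saddle point the reacting atoms form a ring of six atoms.

How high is the barrier for this exchange, and how does the number depend on the level that is asked? A convention is needed before any energy: the level is B3LYP-D3(BJ)/def2-SVP in the gas phase and the energies are given in electronic energy, unless something else is named; a barrier is counted from the separated molecules.

What comes out of the climb at the level that found the geometries? The calculation finds a barrier in electronic energy above the separated molecules at B3LYP-D3(BJ)/def2-SVP in the gas phase that comes to 56.6 kcal/mol. For the balance between the two sides you get a -0.9 kcal/mol reaction energy in electronic energy between the separate, relaxed molecules of the two sides at B3LYP-D3(BJ)/def2-SVP in the gas phase.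

Now take the next level. Set against B3LYP-D3(BJ)/def2-SVP, M06-2X/def2-TZVP//B3LYP-D3(BJ)/def2-SVP raises the barrier, counted from the separated molecules, by 7.6 kcal/mol, both in electronic energy in the gas phase. The result is a barrier in electronic energy above the separated molecules at M06-2X/def2-TZVP//B3LYP-D3(BJ)/def2-SVP in the gas phase that comes to 64.2 kcal/mol. With it comes a -2.6 kcal/mol reaction energy in electronic energy between the separate, relaxed molecules of the two sides at M06-2X/def2-TZVP//B3LYP-D3(BJ)/def2-SVP in the gas phase.

And the remaining level? Set against B3LYP-D3(BJ)/def2-SVP, ωB97M-V/def2-TZVP//B3LYP-D3(BJ)/def2-SVP raises the barrier, counted from the separated molecules, by 6.7 kcal/mol, both in electronic energy in the gas phase. Here the saddle point has a barrier in electronic energy above the separated molecules at ωB97M-V/def2-TZVP//B3LYP-D3(BJ)/def2-SVP in the gas phase that comes to 63.3 kcal/mol. The two sides are separated by a -2.2 kcal/mol reaction energy in electronic energy between the separate, relaxed molecules of the two sides at ωB97M-V/def2-TZVP//B3LYP-D3(BJ)/def2-SVP in the gas phase.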